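`COc1cccc([S@:8](=O)[O:3][C:7](C)(C)[C:2]#[CH:1])c1`

We begin with the ring of five atoms in which the bonds change, S8, O3, C7, C2 and C1, and we read it off the reaction as drawn: `COc1cccc([S@:8](=O)[O:3][C:7](C)(C)[C:2]#[CH:1])c1>>COc1cccc([S:8](=O)([CH:1]=[C:2]=[C:7](C)C)=[O:3])c1`. As drawn, from left to right, this step is a [2,3] rearrangement of a propargyl sulfinate to an allenyl sulfone.

Let us walk round the left side. S8 bears the aryl ring with its methoxy group, an oxygen drawn double, and O3. O3 is bonded to C7. C7 carries two methyl groups and the alkyne carbon C2, and C2 is triple-bonded to C1, the end carbon with its hydrogen. Now the right side. C1 sits on S8, the chain C1, C2, C7 is an allene with both methyl groups on C7, and S8 has two oxygens drawn double.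

The drawing tells us what has to change: C1-S8 forms and C7-O3 breaks. In the same step C2-C7 gains double-bond character and O3-S8 gains double-bond character, and C1-C2 is drawn triple on the left and double on the right. That leaves us with some open questions. How long are the bond being made and the bond being lost at the saddle point? How far has each travelled? Which atoms change their charge on the way there? How high is the climb, and where does the step end?

We take the geometry now. The saddle point has a single imaginary frequency of 339i cm-1, and the optimised structure there has lengths of 2.37 Å for C1-S8 and 1.91 Å for C7-O3 at the transition state. For scale, we set beside these C7-O3 at 1.45 Å at the reactant end of the path and C1-S8 at 1.80 Å at the product end of the path.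

To speak of progress we need a measure: by bond order is meant the Wiberg bond order in the IAO basis, by charge the IAO charge, at B3LYP-D3(BJ)/def2-SVP. On that measure, C1-S8 has covered 37% of the way to its product bond order at the transition state, and C7-O3 has covered 52% of the way to its product bond order. Across the whole ring, on average the two forming and breaking bonds stand at 44% of their change in bond order, and the transition state is central. The three remaining bonds of the ring stand at a C2-C7 bond order of 1.28 at the transition state, an O3-S8 bond order of 0.96 and a C1-C2 bond order of 2.43.

What about the charges? On O3 the calculation has -0.57 e on O3 at the reactant end of the path beside -0.73 e on O3 at the transition state. S8 shows 1.24 e on S8 at the reactant end of the path beside 1.47 e on S8 at the transition state, and C7 shows 0.23 e on C7 at the reactant end of the path beside 0.21 e on C7 at the transition state.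

Is there a stop between the two ends? We find that the path runs in one stage.

That brings us to the energies, and unless something else is named, an energy here is an electronic energy with zero-point energy at ωB97M-V/def2-TZVP on geometries from B3LYP-D3(BJ)/def2-SVP in the gas phase and a barrier is counted from the reactant at its lowest located minimum. The climb comes out as a barrier of 29.1 kcal/mol in electronic energy with zero-point energy above the reactant at its lowest located minimum at ωB97M-V/def2-TZVP//B3LYP-D3(BJ)/def2-SVP in the gas phase. The step closes with a -13.1 kcal/mol reaction energy in electronic energy with zero-point energy between the reactant and the product, each at its lowest located minimum at ωB97M-V/def2-TZVP//B3LYP-D3(BJ)/def2-SVP in the gas phase.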